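A forecaster of this step could see the structures, the bonds that change, the level and the medium. It could see no computed number. The reaction as drawn is `O=[c:4]1[o:7][c:5](-c2ccc(Br)o2)[n:9][s:8]1>>O=[C:4]=[O:7].Brc1ccc([C:5]#[N+:9][S-:8])o1`.

The step drawn here, read from left to right, is a loss of carbon dioxide from a 1,3,4-oxathiazol-2-one to a nitrile sulfide.

The five-membered ring of the reactant holds C4, O7, C5, N9 and S8. C4 carries the carbonyl oxygen outside the ring and is bonded to O7 and S8. C5 is bonded to O7 and N9 and also carries a furan ring. That furan has bromine on the carbon next to its oxygen, and the other carbon next to its oxygen is joined to C5. Two ring bonds break, C5-O7 and S8-C4. C4 departs with O7 and the carbonyl oxygen as carbon dioxide. C5, N9 and S8 stay on the furan as a linear chain, drawn with a formal positive charge on N9 and a formal negative charge on S8.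

The forecaster reasoned that the carbon-sulfur bond S8-C4 would be intrinsically longer and weaker than the carbon-oxygen bond C5-O7. It thought that sulfur would tolerate the developing negative charge better. At the transition state S8-C4 should therefore be stretched far, and C5-O7 should stretch less. The forecaster judged that the departing oxygen would leave partial positive character at C5. It expected the furan ring to stabilise that character through conjugation with the incipient carbon-nitrogen triple bond. The forecaster argued that the step would cost the delocalisation of the heterocycle and produce a reactive dipole, and it reasoned that the furan substituent would lower the barrier somewhat. The forecaster reasoned that carbon dioxide would be very stable and the nitrile sulfide costly, and it concluded that the two sides should be roughly comparable in energy. The transition state should therefore stand central, neither early nor late.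

The carbon-oxygen bond comes up for inspection now, and the optimised structures have C5-O7 measuring 1.37 Å at the reactant end of the path and C5-O7 measuring 2.03 Å at the transition state. The forecast of 1.80 Å for C5-O7 came out 0.23 Å too short. The carbon-sulfur bond runs from S8-C4 measuring 1.79 Å at the reactant end of the path to S8-C4 measuring 2.22 Å at the transition state. On this distance, the forecast of 2.35 Å for S8-C4 came out 0.13 Å too long, which counts as a hit.

Lengths alone leave the electronic picture of the saddle point open, and for that question the bond orders are of Wiberg's kind, in the IAO basis and the charges are IAO charges, at B3LYP-D3(BJ)/def2-SVP. The two breaking bonds show C5-O7 with a bond order of 0.28 at the transition state and S8-C4 with a bond order of 0.51. The two bonds that remain in the fragments stand at C5-N9 with a bond order of 2.20 and C4-O7 with a bond order of 1.55. Progress along the path is the next measure: C5-O7 has made 73% of its change in bond order, and S8-C4 has made 51% of its change in bond order. On average the two breaking bonds stand at 62% of their change in bond order, with a synchronicity of 0.82 at the transition state. The blind forecast that the transition state would be central does not hold: the transition state is late. Along the reaction coordinate, the path runs in one stage.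

The question left open is how high the saddle point stands. Barriers are counted from the reactant at its lowest located minimum; unless something else is named they are given in electronic energy with zero-point energy, in the gas phase, at ωB97M-V/def2-TZVP//B3LYP-D3(BJ)/def2-SVP. The step as drawn carries a reaction energy in electronic energy with zero-point energy between the separate, relaxed molecules of the two sides at ωB97M-V/def2-TZVP//B3LYP-D3(BJ)/def2-SVP in the gas phase that comes to 19.6 kcal/mol. At this level and by this measure, the step is more uphill than the forecast of roughly comparable energies implied. For the climb itself, with the saddle point and the minima on both sides kept as optimised at B3LYP-D3(BJ)/def2-SVP, the barrier in electronic energy with zero-point energy above the reactant at its lowest located minimum in the gas phase comes to 33.2 kcal/mol at B3LYP-D3(BJ)/def2-SVP, 34.0 kcal/mol at B3LYP-D3(BJ)/6-31G(d), 33.1 kcal/mol at B3LYP-D3(BJ)/def2-TZVP, 40.4 kcal/mol at ωB97X-D/def2-SVP and 41.7 kcal/mol at ωB97M-V/def2-TZVP. The blind forecast of 33.0 kcal/mol for the barrier in electronic energy with zero-point energy above the reactant at its lowest located minimum at ωB97M-V/def2-TZVP//B3LYP-D3(BJ)/def2-SVP in the gas phase came out 8.7 kcal/mol too low.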